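The forecaster could see the drawn structures of reactant and product, the bonds that change, the level, the medium and the question put to it. It could see no energy, no length, no bond order and no charge from the calculation.

What stands on the page? The step as drawn is `CC[C:6](/[CH:7]=[N:1]/CC(=O)OC)=[N+:9]=[N-:5]>>CC[c:6]1[cH:7][n:1](CC(=O)OC)[n:5][n:9]1`.

The step drawn here, read from left to right, is a ring closure of an alpha-diazoimine to a 1,2,3-triazole.

On the left, C6 carries an ethyl group and the diazo unit, with N9 bound to C6 and N5 at the open end. C6 is also joined to C7, and C7 bears one hydrogen and a double bond to N1. N1 carries a methylene group bound to the ester group. The product on the right has a five-membered ring with three nitrogens and two carbons. The formal charges on N9 and N5 in the reactant are gone in the product. Which bond must form? N1-N5 forms, and no bond breaks as drawn.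

What would someone with only these drawings make of the step? The forecaster pictured the lone pair on N1 reaching across to N5 to close the ring. It reasoned that the charge separation of the diazo unit would collapse into the ring. It expected closure to need a rotation about C7-C6, and it expected that rotation to cost a little. The forecaster mistakenly thought the ethyl group would make C6 slightly less willing to give up its negative charge, though ethyl is a weak donor and would, if anything, do the opposite. It thought the ester group would pull some electron density from N1. By its reasoning, both effects should be small, and each should add only a little to the barrier. From these items the forecaster inferred its figure for the barrier.

And the look of the transition state? The forecaster expected a strongly downhill closure to an aromatic ring. It concluded that the transition state should be early and should resemble the reactant. It expected N1-N5 there to be long and only partly formed, and it expected a distance well above that of the finished ring bond. It expected little reorganisation along the chain.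

Against what are the energies counted? Unless something else is named, barriers are counted from the reactant at its lowest located minimum and given in electronic energy, in the gas phase, at ωB97M-V/def2-TZVP//B3LYP-D3(BJ)/def2-SVP.

Does the surrounding medium move that count? At B3LYP-D3(BJ)/def2-SVP, in electronic energy, a conductor-like polarizable continuum model of acetonitrile in place of the gas phase raises the barrier, counted from the reactant at its lowest located minimum, by 1.1 kcal/mol. Beside it, at B3LYP-D3(BJ)/def2-SVP, in electronic energy, the SMD (solvation model based on density) continuum model of acetonitrile in place of the gas phase moves the barrier, counted from the reactant at its lowest located minimum, by 0.3 kcal/mol: the two values count as about the same.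

How high, then, is the climb itself? With the saddle point and the minima on both sides kept as optimised at B3LYP-D3(BJ)/def2-SVP, the barrier in electronic energy above the reactant at its lowest located minimum in the gas phase comes to 9.7 kcal/mol at B3LYP-D3(BJ)/def2-SVP, 10.2 kcal/mol at B3LYP-D3(BJ)/def2-TZVP, 12.0 kcal/mol at M06-2X/6-311+G(d,p), 11.0 kcal/mol at ωB97X-D/def2-TZVP and 10.2 kcal/mol at ωB97M-V/def2-TZVP. The blind forecast of 15.0 kcal/mol for the barrier in electronic energy above the reactant at its lowest located minimum at ωB97M-V/def2-TZVP//B3LYP-D3(BJ)/def2-SVP in the gas phase lies 4.8 kcal/mol over the calculated value.

How far does the energy travel from one end of the step to the other? The closure comes with a -26.7 kcal/mol reaction energy in electronic energy between the reactant and the product, each at its lowest located minimum at ωB97M-V/def2-TZVP//B3LYP-D3(BJ)/def2-SVP in the gas phase.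

Does the path pause on the way? The path has a single stage.

What about the distance across the new bond? Of two optimised structures, one has N1-N5 measuring 1.35 Å at the product end of the path, and the other has N1-N5 measuring 2.31 Å at the transition state. The forecast of 2.10 Å for N1-N5 is 0.21 Å shorter than the calculated value.

What do the two joining atoms carry? The charges are IAO charges and the bond orders are of Wiberg's kind, in the IAO basis, at B3LYP-D3(BJ)/def2-SVP. At the start of the path the calculation shows N1 with a charge of -0.32 e at the reactant end of the path and N5 with a charge of -0.09 e. Next come N1 with a charge of -0.30 e at the transition state and N5 with a charge of -0.05 e.

How far have the bonds come at the saddle point? The new bond shows a bond order of 0.29 for N1-N5, and N1-N5 stands at 19% of its change in bond order. Along the chain stand a bond order of 1.19 for C7-C6, a bond order of 1.70 for N1-C7 and a bond order of 2.23 for N9-N5. The blind forecast that the transition state would be early holds: the saddle point is early.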